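Start with the groups on the reacting atoms, read straight off the drawing: `O=[N+]([O-])c1ccc(-[n:7]2[n:6][n:9][c:5](C(F)(F)F)[n:3]2)cc1>>O=[N+]([O-])c1ccc([N-:7][N+:3]#[C:5]C(F)(F)F)cc1.[N:6]#[N:9]`. The step drawn here, read from left to right, is a loss of dinitrogen from a 2-substituted tetrazole to a nitrile imine. The reactant is a five-membered ring of four nitrogens and one carbon. N7 carries the aryl group, a phenyl ring with a nitro group para to N7, and its ring neighbours are N6 and N3. C5 carries the trifluoromethyl group, and its ring neighbours are N9 and N3. N6 and N9 are bonded to each other and carry no substituent; N3 carries none either. Two bonds break: C5-N9 and N7-N6. That cuts N6 and N9 out of the ring as a unit, and they are the dinitrogen on the right of the arrow, where N6-N9 is drawn as a triple bond. The nitrile imine is an open chain: the aryl group on N7, then N3, then C5, then the trifluoromethyl group. C5-N3 is drawn as a triple bond in it. The chain carries two formal charges, minus on N7 and plus on N3. In the chain, C5 has two neighbours, N3 and the carbon of the trifluoromethyl group, and N7 has two, the aryl carbon and N3. Every structure stays as optimised in the gas phase; a solvent model changes the energy alone; the level is B3LYP-D3(BJ)/def2-SVP throughout, and the kind of energy is electronic; barriers are heights above the reactant at its lowest located minimum. In the gas phase this step's barrier is 38.1 kcal/mol; in a conductor-like polarizable continuum model of toluene it is 39.3 kcal/mol: the change of medium shifts the barrier by +1.2 kcal/mol. In the class as counted, 274 steps, the median shift of the barrier is +1.7 kcal/mol; eight of ten lie between +0.6 kcal/mol and +2.0 kcal/mol; this step is one of the counted; it lies within that span. Turning to a further step of this class, its barrier in the gas phase plus 1.7 kcal/mol stands for the one in the conductor-like model of toluene; the margin that goes with the estimate is 1.1 kcal/mol, the farthest that the span runs from its median; the margin speaks of the shift alone and leaves open whether the continuum model is right; more than half of the median shift is margin here (1.1 kcal/mol of 1.7 kcal/mol): the direction carries to a further step, the size much less so. On the present step 38.1 kcal/mol plus 1.7 kcal/mol comes out at 39.8 kcal/mol; the barrier computed in the conductor-like model of toluene is 39.3 kcal/mol, and that leaves 0.5 kcal/mol, inside the margin; with nothing added the gap would be 1.2 kcal/mol.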